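The reaction as drawn, `CN(C)[C:3](=[CH2:4])[CH2:2][N+:5](C)(C)[O-:9]>>CN(C)[C:3]([CH2:4][O:9][N:5](C)C)=[CH2:2]`, has a three-carbon chain at its centre, with a nitrogen group on each of two of its carbons. C3, the middle carbon, bears a dimethylamino group and is double-bonded to the terminal methylene carbon C4. Its other neighbour, the methylene carbon C2, is bonded to N5, a formally positive nitrogen that also bears two methyl groups and the formally negative oxygen O9.

As drawn, from left to right, this step is a [2,3]-Meisenheimer rearrangement of an allylic amine oxide.

The oxygen O9 becomes bonded to the far end of the chain: the C4-O9 bond forms, and the C2-N5 bond breaks. Within the chain, C4-C3 drops to a single bond and C3-C2 rises to a double bond. In the product `[CH2:2]=[C:3]([CH2:4][O:9][N:5](C)C)N(C)C`, C4 is a methylene carbon bearing O9, N5 and O9 are both uncharged, and C2 is a terminal methylene carbon double-bonded to C3.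

Measured from the reactant at its lowest located minimum, the two barriers share one level, B3LYP-D3(BJ)/def2-SVP in the gas phase, which also gave geometries and harmonic frequencies; in this class one molecule passes through the saddle point. At absolute zero the vibrations still hold energy, the zero-point energy; its change up to the saddle point corrects the electronic barrier. In electronic energy the barrier is 16.5 kcal/mol, with zero-point energy 14.2 kcal/mol: this step's correction comes to -2.3 kcal/mol. 91 of this class's steps give a median correction of -1.5 kcal/mol; their middle four fifths span -1.9 kcal/mol to -0.9 kcal/mol; the step told here lies under that range. An estimate for a further step of the class: its electronic barrier with 1.5 kcal/mol taken off, give or take 0.6 kcal/mol; at least four counted steps in five bear that out. Here: 15.0 kcal/mol with the median correction, 14.2 kcal/mol by the calculation: 0.8 kcal/mol apart, outside the margin. B3LYP-D3(BJ)/def2-SVP puts this step's electronic barrier too low: on the same geometries ωB97M-V/def2-TZVP gives 26.5 kcal/mol.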